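In `C/[CH:8]=[CH:6]\N.C[C:9](=O)[O:1]O>>C[C:9](=O)[CH:8](C)[CH:6](N)[O:1]O`, an amino group sits on C6 and a methyl group on C8 of the carbon-carbon double bond, while C9 carries a methyl group and a carbonyl oxygen and is bonded to the peroxide oxygen O1. Sorted by what happens to the bonds, this step stands with steps that start from two molecules, from a public data set, recomputed alike, in which likewise a carbon-carbon bond forms, a carbon-oxygen bond forms, a carbon-oxygen bond breaks and a carbon-carbon double bond becomes a single bond. Of a structure only the changing bonds, and which of them have an atom in common, decide on membership; 10 non-hydrogen atoms is the largest member's size. The enamine `C/[CH:8]=[CH:6]\N` has the nitrogen of its amino group directly on one end of the double bond, and each of the carbons C6 and C8 bears one hydrogen. The peracid `C[C:9](=O)[O:1]O` is peracetic acid, an acetyl group bonded through C9 to an oxygen-oxygen chain that ends in a hydroxyl group. Between the two molecules, C9-C8 forms and O1-C6 forms, while C9-O1 breaks and C6-C8 drops to a single bond. At the saddle point the reacting atoms C9, C8, C6 and O1 form a ring of four atoms. In the product `C[C:9](=O)[CH:8](C)[CH:6](N)[O:1]O`, C8 now bears the acetyl group beside its methyl group and its hydrogen, C6 bears a hydroperoxy group beside its amino group and its hydrogen, and C9 is a ketone carbon. The geometries come from B3LYP-D3(BJ)/def2-SVP; the barriers, electronic energies in the gas phase, count from the separated molecules. At B3LYP/def2-SVP this step's barrier is 34.7 kcal/mol, at B3LYP-D3(BJ)/def2-SVP 27.4 kcal/mol: a move by -7.3 kcal/mol. In its class, 179 steps computed alike, the same change comes to -6.4 kcal/mol in the median and to between -8.1 kcal/mol and -5.2 kcal/mol in eight of ten: this step lies inside that span. An estimate for a next step of the class computed alike: its barrier at B3LYP/def2-SVP and the class's median on top, 1.7 kcal/mol either way, for the barrier at B3LYP-D3(BJ)/def2-SVP; eight of ten or more of the counted steps bear that out. Left as it stands, this step's 34.7 kcal/mol at B3LYP/def2-SVP lies 7.3 kcal/mol from its barrier at B3LYP-D3(BJ)/def2-SVP; the class's median added gives a sum of 28.3 kcal/mol, 0.9 kcal/mol away: within the allowance. This step belongs to the 179 steps counted.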